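`CO[C:5](=[CH2:7])[O:1][CH2:6][C:4]#[C:8]c1cccc(C#N)c1`

How far does the barrier of this step differ from one level of theory to another?

Begin with the ring in which the bonds change: at the saddle point the reacting atoms form a ring of six atoms, O1, C5, C7, C8, C4 and C6. Here is the reaction as drawn: `CO[C:5](=[CH2:7])[O:1][CH2:6][C:4]#[C:8]c1cccc(C#N)c1>>CO[C:5]([CH2:7][C:8](c1cccc(C#N)c1)=[C:4]=[CH2:6])=[O:1]`. The step drawn here, read from left to right, is a propargyl Claisen-type [3,3]-sigmatropic rearrangement to an allene.

Now read the two sides atom by atom. C7 is the methylene end of the carbon-carbon double bond on C5. C8 is the end of the carbon-carbon triple bond that bears the benzene ring with the cyano group. C7-C8 is the new bond, and O1-C6 breaks. C5-O1 rises to a double bond, and C7-C5 drops to a single bond. C6-C4 gains double-bond character, and C4-C8, a triple bond in the reactant, is a double bond in the product. C5 now carries the ester group, and C8, C4 and C6 make up the allene.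

The saddle point and the minima on both sides were optimised at B3LYP-D3(BJ)/def2-SVP in the gas phase, and every other level in this answer is a single point on those structures. Two questions stand open. What barrier does each level give for this one saddle point? And how far does each value lie from the value at the level of the geometry?

For what comes now, unless something else is named, barriers are counted from the reactant at its lowest located minimum and given in electronic energy, in the gas phase, at B3LYP-D3(BJ)/def2-SVP. For the climb to this saddle point, the calculation arrives at a barrier that comes to 20.6 kcal/mol above the reactant at its lowest located minimum, in electronic energy at B3LYP-D3(BJ)/def2-SVP in the gas phase. Next in line is a barrier that comes to 20.1 kcal/mol above the reactant at its lowest located minimum, in electronic energy at B3LYP-D3(BJ)/def2-TZVP//B3LYP-D3(BJ)/def2-SVP in the gas phase. Another functional on the first basis set brings a barrier that comes to 26.2 kcal/mol above the reactant at its lowest located minimum, in electronic energy at ωB97X-D/def2-SVP//B3LYP-D3(BJ)/def2-SVP in the gas phase. On the second basis set, that name brings a barrier that comes to 25.9 kcal/mol above the reactant at its lowest located minimum, in electronic energy at ωB97X-D/def2-TZVP//B3LYP-D3(BJ)/def2-SVP in the gas phase. The remaining level yields a barrier that comes to 27.2 kcal/mol above the reactant at its lowest located minimum, in electronic energy at M06-2X/def2-TZVP//B3LYP-D3(BJ)/def2-SVP in the gas phase.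

What of the two minima themselves? Take the levels in the same order, beginning with the level of the geometry, which has a -41.5 kcal/mol reaction energy between the reactant and the product, each at its lowest located minimum, in electronic energy at B3LYP-D3(BJ)/def2-SVP in the gas phase. Next stands a -40.4 kcal/mol reaction energy between the reactant and the product, each at its lowest located minimum, in electronic energy at B3LYP-D3(BJ)/def2-TZVP//B3LYP-D3(BJ)/def2-SVP in the gas phase. The following name gives a -42.2 kcal/mol reaction energy between the reactant and the product, each at its lowest located minimum, in electronic energy at ωB97X-D/def2-SVP//B3LYP-D3(BJ)/def2-SVP in the gas phase. Its second basis set gives a -40.9 kcal/mol reaction energy between the reactant and the product, each at its lowest located minimum, in electronic energy at ωB97X-D/def2-TZVP//B3LYP-D3(BJ)/def2-SVP in the gas phase. The remaining level closes the series with a -36.5 kcal/mol reaction energy between the reactant and the product, each at its lowest located minimum, in electronic energy at M06-2X/def2-TZVP//B3LYP-D3(BJ)/def2-SVP in the gas phase.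

Now the second question, with each level set against the level of the geometry. Start with the level that shares its name: in electronic energy in the gas phase, the change from B3LYP-D3(BJ)/def2-SVP to B3LYP-D3(BJ)/def2-TZVP//B3LYP-D3(BJ)/def2-SVP moves the barrier, counted from the reactant at its lowest located minimum, by 0.5 kcal/mol: the two values count as about the same. The next name on its first basis set comes after that: in electronic energy in the gas phase, the change from B3LYP-D3(BJ)/def2-SVP to ωB97X-D/def2-SVP//B3LYP-D3(BJ)/def2-SVP raises the barrier, counted from the reactant at its lowest located minimum, by 5.6 kcal/mol. Its second basis set stands beside it: in electronic energy in the gas phase, the change from B3LYP-D3(BJ)/def2-SVP to ωB97X-D/def2-TZVP//B3LYP-D3(BJ)/def2-SVP raises the barrier, counted from the reactant at its lowest located minimum, by 5.3 kcal/mol. The remaining level closes the series: in electronic energy in the gas phase, the change from B3LYP-D3(BJ)/def2-SVP to M06-2X/def2-TZVP//B3LYP-D3(BJ)/def2-SVP raises the barrier, counted from the reactant at its lowest located minimum, by 6.6 kcal/mol.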